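How far does the barrier of the step `c1csc(/[CH:6]=[CH:1]/[CH:3]=[CH2:9])c1.C=CC(=O)[CH:4]=[CH2:5]>>C=CC(=O)[C@@H:4]1[C@@H:6](c2cccs2)[CH:1]=[CH:3][CH2:9][CH2:5]1` differ from level to level of theory?

At the saddle point the reacting atoms form a ring of six atoms: C9, C3, C1, C6, C4 and C5. Four of them come from `[CH2:9]=[CH:3]/[CH:1]=[CH:6]/c1cccs1`, a chain of four carbons with double bonds C1-C6 and C9-C3 and with the thiophene ring on C6. The other two come from `C=CC(=O)[CH:4]=[CH2:5]`, where C5-C4 is one of the two double bonds of the ketone and C4 carries the carbonyl group. The second double bond of the ketone stands outside the ring. Two bonds form, C9-C5 and C6-C4. C3-C1 rises to a double bond. C9-C3, C1-C6 and C5-C4 each drop to a single bond, and `C=CC(=O)[C@H]1CCC=C[C@@H]1c1cccs1` is the ring that results. The step drawn here, read from left to right, is a Diels-Alder reaction. The transition state is exo, with the ketone's carbonyl group s-cis to the reacting double bond C5-C4.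

The saddle point and the minima on both sides were optimised at B3LYP-D3(BJ)/def2-SVP, and every other level is a single point on those structures. How high is the barrier at each level, what reaction energy goes with it, and how far does each single point lie from the level of the geometry?

The setting, unless another is named: electronic energy, B3LYP-D3(BJ)/def2-SVP, the gas phase, with a barrier measured from the separated molecules. The calculation starts from a barrier that comes to 5.1 kcal/mol above the separated molecules, in electronic energy at B3LYP-D3(BJ)/def2-SVP in the gas phase. The first single point brings a barrier that comes to 5.8 kcal/mol above the separated molecules, in electronic energy at PBE0-D3(BJ)/def2-TZVP//B3LYP-D3(BJ)/def2-SVP in the gas phase. A different functional on the same basis set brings a barrier that comes to 13.1 kcal/mol above the separated molecules, in electronic energy at ωB97M-V/def2-TZVP//B3LYP-D3(BJ)/def2-SVP in the gas phase. Three basis sets with one functional remain. The first of them gives a barrier that comes to 9.7 kcal/mol above the separated molecules, in electronic energy at ωB97X-D/def2-SVP//B3LYP-D3(BJ)/def2-SVP in the gas phase. The second gives a barrier that comes to 12.7 kcal/mol above the separated molecules, in electronic energy at ωB97X-D/def2-TZVP//B3LYP-D3(BJ)/def2-SVP in the gas phase. The third gives a barrier that comes to 11.1 kcal/mol above the separated molecules, in electronic energy at ωB97X-D/6-311+G(d,p)//B3LYP-D3(BJ)/def2-SVP in the gas phase.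

The reaction energies come in the same order of levels. The step opens with a -39.7 kcal/mol reaction energy between the separate, relaxed molecules of the two sides, in electronic energy at B3LYP-D3(BJ)/def2-SVP in the gas phase. Then stands a -44.1 kcal/mol reaction energy between the separate, relaxed molecules of the two sides, in electronic energy at PBE0-D3(BJ)/def2-TZVP//B3LYP-D3(BJ)/def2-SVP in the gas phase, and next a -43.6 kcal/mol reaction energy between the separate, relaxed molecules of the two sides, in electronic energy at ωB97M-V/def2-TZVP//B3LYP-D3(BJ)/def2-SVP in the gas phase. The three remaining single points bring a -49.0 kcal/mol reaction energy between the separate, relaxed molecules of the two sides, in electronic energy at ωB97X-D/def2-SVP//B3LYP-D3(BJ)/def2-SVP in the gas phase, a -42.1 kcal/mol reaction energy between the separate, relaxed molecules of the two sides, in electronic energy at ωB97X-D/def2-TZVP//B3LYP-D3(BJ)/def2-SVP in the gas phase and a -44.4 kcal/mol reaction energy between the separate, relaxed molecules of the two sides, in electronic energy at ωB97X-D/6-311+G(d,p)//B3LYP-D3(BJ)/def2-SVP in the gas phase.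

Now the shifts against the level of the geometry. To begin, from B3LYP-D3(BJ)/def2-SVP to PBE0-D3(BJ)/def2-TZVP//B3LYP-D3(BJ)/def2-SVP the barrier, counted from the separated molecules, moves by 0.7 kcal/mol: the two values count as about the same; both barriers are in electronic energy in the gas phase. Next, from B3LYP-D3(BJ)/def2-SVP to ωB97M-V/def2-TZVP//B3LYP-D3(BJ)/def2-SVP the barrier, counted from the separated molecules, rises by 8.0 kcal/mol; both barriers are in electronic energy in the gas phase. For the three basis sets, from B3LYP-D3(BJ)/def2-SVP to ωB97X-D/def2-SVP//B3LYP-D3(BJ)/def2-SVP the barrier, counted from the separated molecules, rises by 4.6 kcal/mol; both barriers are in electronic energy in the gas phase. Then, from B3LYP-D3(BJ)/def2-SVP to ωB97X-D/def2-TZVP//B3LYP-D3(BJ)/def2-SVP the barrier, counted from the separated molecules, rises by 7.6 kcal/mol; both barriers are in electronic energy in the gas phase. Finally, from B3LYP-D3(BJ)/def2-SVP to ωB97X-D/6-311+G(d,p)//B3LYP-D3(BJ)/def2-SVP the barrier, counted from the separated molecules, rises by 6.0 kcal/mol; both barriers are in electronic energy in the gas phase.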